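`[cH:7]1[cH:2][n:9][n:1][cH:8][n:6]1.C[CH:3]=[CH2:5]`

On the alkene of this drawing, C3 carries the methyl group and C5 is the bare methylene end: `[cH:7]1[cH:2][n:9][n:1][cH:8][n:6]1.C[CH:3]=[CH2:5]>>C[C@@H:3]1[C@@H:8]2[N:1]=[N:9][C@@H:2]([CH:7]=[N:6]2)[CH2:5]1`. In the ring, C2 has C7 and N9 as neighbours, and C8 has N1 and N6, so both reacting ring carbons sit next to nitrogen. The step drawn here, read from left to right, is a Diels-Alder reaction of an azine with an alkene. Two bonds form, C2-C5 and C8-C3. C5-C3 drops to a single bond, and so do C7-C2 and C8-N6. N9-N1 rises to a double bond, and C7-N6 rises to a double bond as well.

From the structures one would expect the methyl group to make C5 the more nucleophilic end of the alkene. C3 would also be the harder carbon to reach. The forecaster mistook C2 for the more electrophilic reacting ring carbon, which is in fact C8, with nitrogen on both sides, and it reasoned that C5 would make first contact at C2. On that reasoning, C2-C5 should form ahead of C8-C3. The forecaster reasoned that the alkene would be too weakly polar to give a charged intermediate, and it expected a single stage with one saddle point. The forecaster judged the alkene only weakly activated, and it thought that the addition would be slow. The forecaster pictured partly formed bonds at the saddle point, and it concluded that the transition state would lie roughly midway.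

For the path itself, the level is B3LYP-D3(BJ)/def2-SVP in the gas phase and the energies are given in electronic energy, unless something else is named; a barrier is counted from the complex of the two partners. By bond order is meant the Wiberg bond order in the IAO basis, by charge the IAO charge. Take the gaps between C2 and C5 and between C8 and C3. 26% into the stretch of the path in which the bonds change, the electronic energy at B3LYP-D3(BJ)/def2-SVP in the gas phase stands at 15.8 kcal/mol above the complex of the two partners; C2-C5 is 2.39 Å long (bond order 0.15), C8-C3 is 2.42 Å long (0.14).

Where does the transition state lie? The transition state lies at 52% of the stretch of the path in which the bonds change. The blind forecast that the transition state would be central holds: judged by how far the bond changes have come at the transition state, 42% on average (under 40% early, over 60% late), the transition state is central; the per cent of the stretch says where it lies on the way, which is another measure.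

Do C2-C5 and C8-C3 change one after the other? The blind forecast that C2-C5 would change before C8-C3 along the path does not hold: along the path C2-C5 and C8-C3 change together. C2-C5 reaches half of its change at 57% of the stretch of the path in which the bonds change, and C8-C3 reaches half of its change at 60% of that stretch. At the saddle point, C2-C5 and C8-C3 are about equally far along at the transition state. As for the shape of the path, the blind forecast that the path would run in one stage holds: the path runs in one stage.

How high is the saddle point? The calculation gives a barrier of 23.6 kcal/mol in electronic energy above the complex of the two partners at ωB97M-V/def2-TZVP//B3LYP-D3(BJ)/def2-SVP in the gas phase, next to a barrier of 21.4 kcal/mol in electronic energy above the complex of the two partners at B3LYP-D3(BJ)/def2-SVP in the gas phase. The blind forecast of 25.0 kcal/mol for the barrier in electronic energy above the complex of the two partners at B3LYP-D3(BJ)/def2-SVP in the gas phase was 3.6 kcal/mol too high.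

Back to C2-C5 and C8-C3, now as new bonds. 99% into the stretch of the path in which the bonds change, the electronic energy at B3LYP-D3(BJ)/def2-SVP in the gas phase stands at 6.0 kcal/mol below the complex of the two partners; C2-C5 is 1.65 Å long (bond order 0.91), C8-C3 is 1.68 Å long (0.88). The point at 99% of that stretch is not the path's end: its energy stands 4.7 kcal/mol above the minimum at the product end of the path. The step comes with a reaction energy in electronic energy between the minima at the two ends of the path at B3LYP-D3(BJ)/def2-SVP in the gas phase that comes to -10.7 kcal/mol.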